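The forecaster's first thought went to the step as drawn, `Clc1ccc([C:7]#[N+:2][S-:5])cc1.C[C:6]#[C:3]CO>>C[c:6]1[s:5][n:2][c:7](-c2ccc(Cl)cc2)[c:3]1CO`. The step drawn here, read from left to right, is a 1,3-dipolar cycloaddition of a nitrile sulfide to an alkyne. Partner A is `[S-:5][N+:2]#[C:7]c1ccc(Cl)cc1`, which bears N2, S5 and C7, and partner B is `C[C:6]#[C:3]CO`, which bears C3 and C6. The product is a five-membered ring. Two bonds must form, C7-C3 and S5-C6.

What has to be known before anything can be estimated? Three things: how high the barrier stands, how long the two new bonds are at the transition state, and where along the path that state lies.

The forecaster reasoned that the dipole would be a reactive one and that the product ring would be a favourable one. It concluded that the electronic barrier should stay moderate. The forecaster argued that two molecules forced to meet would pay a large entropy cost, and that this cost would push the free-energy barrier up.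

On the lengths, the forecaster judged that C7-C3 would join two small atoms. It expected that contact to stay above a single-bond length. The forecaster pictured sulfur as large, soft and diffuse. It expected the S5-C6 contact to sit much farther out, with that bond barely begun. The forecaster concluded that the transition state would lie early, since the step should be strongly exergonic and the dipole reactive.

How energies are counted has to be settled before any of them can be weighed: the level is ωB97X-D/def2-TZVP//B3LYP-D3(BJ)/def2-SVP in the gas phase and the energies are given in free energy (low modes after Grimme, 1 atm), unless something else is named; a barrier is counted from the separated molecules. How much free energy lies between the two sides? The calculation arrives at a -63.9 kcal/mol reaction energy in free energy (low modes after Grimme, 1 atm) between the separate, relaxed molecules of the two sides at ωB97X-D/def2-TZVP//B3LYP-D3(BJ)/def2-SVP in the gas phase.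

Is the saddle point a true one? The optimised structure has a single imaginary frequency of 353i cm-1, and the path has a single stage. Which motions carry that mode? C7-C3 makes up 74% of the stretching of the two forming bonds in the imaginary mode, and S5-C6 makes up 26% of the stretching of the two forming bonds in the imaginary mode.

How high is the barrier, and how much does the number move with the method? With the saddle point and the minima on both sides kept as optimised at B3LYP-D3(BJ)/def2-SVP, the barrier in free energy (low modes after Grimme, 1 atm) above the separated molecules in the gas phase comes to 23.0 kcal/mol at B3LYP-D3(BJ)/def2-SVP, 32.1 kcal/mol at B3LYP/6-31G(d), 22.8 kcal/mol at B3LYP-D3(BJ)/6-31G(d), 27.1 kcal/mol at M06-2X/6-31G(d) and 28.9 kcal/mol at ωB97X-D/def2-TZVP. The blind forecast of 26.0 kcal/mol for the barrier in free energy (low modes after Grimme, 1 atm) above the separated molecules at ωB97X-D/def2-TZVP//B3LYP-D3(BJ)/def2-SVP in the gas phase lies 2.9 kcal/mol under the calculated value.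

Which pair of frontier orbitals stands closer across the two partners? Here the gap from the HOMO of partner B to the LUMO of partner A at B3LYP-D3(BJ)/def2-SVP, 4.8 eV, is smaller than the gap from the HOMO of partner A to the LUMO of partner B at B3LYP-D3(BJ)/def2-SVP, 6.5 eV.

Now the two contacts, one at a time. The optimised structure has C7-C3 at 2.31 Å at the transition state, and the path ends with C7-C3 at 1.45 Å at the product end of the path. The blind forecast of 2.20 Å for C7-C3 at the transition state is 0.11 Å shorter than the calculated value and counts as a hit. The sulfur contact has S5-C6 at 2.71 Å, and the ring ends with S5-C6 at 1.73 Å at the product end of the path. The blind forecast of 2.55 Å for S5-C6 at the transition state is 0.16 Å shorter than the calculated value.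

Bond orders come next, in these terms: the charges are IAO charges and the bond orders are of Wiberg's kind, in the IAO basis, at B3LYP-D3(BJ)/def2-SVP. The structure carries a C7-C3 bond order of 0.23 at the transition state and an S5-C6 bond order of 0.23. The two multiple bonds of the partners retain a C7-N2 bond order of 2.17 and a C3-C6 bond order of 2.52. The two forming bonds have made 19% of their change in bond order on average. The blind forecast that the transition state would be early holds: the transition state is early.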